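`O=[C:3]=[CH:7]C(F)(F)F.COC(=O)OC[CH:5]=[O:8]>>COC(=O)OC[C@@H:5]1[C@@H:7](C(F)(F)F)[C:3](=O)[O:8]1`

`O=[C:3]=[CH:7]C(F)(F)F.CC(C)(C)OC[CH:5]=[O:8]>>CC(C)(C)OC[C@@H:5]1[C@@H:7](C(F)(F)F)[C:3](=O)[O:8]1`

Taken from left to right as drawn, the one reaction is a [2+2] cycloaddition of a ketene with a carbonyl compound to a beta-lactone and so is the other.

One group separates the two structures: the methoxycarbonyloxy member has a methoxycarbonyloxy group where the tert-butoxy member has a tert-butoxy group. In both members the left-hand side holds two separate molecules. One is a ketene, in which C3 is doubly bonded to C7 and to an oxygen atom, and C7 bears a trifluoromethyl group. The other is an aldehyde, in which C5 is doubly bonded to O8. The right-hand side of each member holds a single molecule, built around a four-membered ring of C5, C7, C3 and O8, with C5 and C7 drawn in defined configuration.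

Two bonds are new on the right-hand side: C7-C5 forms, and C3-O8 forms. No pair of atoms loses its connection. C7-C3 drops to a single bond, and C5-O8 drops to a single bond.

The changed group carries none of the labelled atoms. On the left-hand side of each member it is joined through its oxygen atom to a methylene carbon, and this methylene carbon is bonded to the aldehyde carbon C5. The group therefore stands one atom away from C5. On the right-hand side the same methylene carbon links it to C5 as a ring atom, and the group lies outside the ring, again one atom away from C5.

Structures are not part of the comparison: reactants and products are the gas-phase ones in both media; one definition serves both members: right-hand side less left-hand side, taken between the separate, relaxed molecules of the two sides; the four reaction energies are electronic energies, computed at B3LYP-D3(BJ)/def2-SVP; reaction energies are ranked with their signs, the more negative being the lower, and not ranked at 1.0 kcal/mol or less apart.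

The methoxycarbonyloxy member has a reaction energy of -34.5 kcal/mol in the gas phase, the tert-butoxy member one of -37.0 kcal/mol: the tert-butoxy member is lower in reaction energy by 2.5 kcal/mol.

The methoxycarbonyloxy member's reaction energy in a conductor-like polarizable continuum model of toluene amounts to -33.6 kcal/mol, the tert-butoxy member's to -36.6 kcal/mol; the tert-butoxy member's reaction energy is the lower of the two, by 3.0 kcal/mol.

The tert-butoxy member's reaction energy less the methoxycarbonyloxy member's equals the energy of an exchange on paper, in which the tert-butoxy member's reaction runs forwards and the methoxycarbonyloxy member's backwards.

The shifts from the gas phase to the conductor-like model of toluene are +0.9 kcal/mol (the methoxycarbonyloxy member) and +0.4 kcal/mol (the tert-butoxy member): the difference goes from -2.5 kcal/mol to -3.0 kcal/mol, a change of 0.5 kcal/mol.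

In this class, where 461 pairs of 357 reactions are counted, signs aside, the median is 0.2 kcal/mol for a reaction energy's shift and 0.2 kcal/mol for a difference's change, and 0.4 kcal/mol bounds the change in eight pairs out of ten; for the 393 pairs that can be ranked in the gas phase, the ranking in the conductor-like model of toluene is the same in 387, reversed in none and too close to call in 6; this pair was itself counted.

If the pair is a new one of this class, the difference in the gas phase serves as the estimate in the conductor-like model of toluene, to within 0.4 kcal/mol eight times out of ten; of the 393 ranked pairs the ranking survives in 387; here the difference is no steadier than a single reaction energy, whose median shift is 0.2 kcal/mol against 0.2 kcal/mol; the 0.4 kcal/mol reflects how the differences scatter, not how accurate the continuum model is.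

Held against that rule, this pair's difference changes by 0.5 kcal/mol, outside the rule's 0.4 kcal/mol; in the gas phase as in the conductor-like model of toluene, the lower reaction energy belongs to the tert-butoxy member.

How often such an estimate holds was counted on some computed cases of the class; for further cases it may hold less often.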